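On seeing `N#CC[N:1]=[N+:6]=[N-:5].O=[N+]([O-])c1cccc(C[C:8]#[CH:7])c1>>N#CC[n:1]1[n:6][n:5][cH:7][c:8]1Cc1cccc([N+](=O)[O-])c1`, the forecaster thought that neither molecule was activated in a way that would make the step fast. The step drawn here, read from left to right, is a 1,3-dipolar cycloaddition of an azide to an alkyne. Partner A is `N#CC[N:1]=[N+:6]=[N-:5]`, which bears N1, N5 and N6, and partner B is `[CH:7]#[C:8]Cc1cccc([N+](=O)[O-])c1`, which bears C7 and C8.

Some things can be read directly from the drawing. The nitrogen chain of partner A runs N1, N6, N5, with the cyanomethyl group on N1. The triple bond of partner B joins C7, which bears a hydrogen, to C8, which bears a methylene link to a benzene ring. That ring has a nitro group in the meta position. The new bonds drawn are N1-C8 and N5-C7. The product is drawn with a five-membered ring of three nitrogens and two carbons. The cyanomethyl group and the benzyl group stand on neighbouring atoms of that ring.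

The forecaster reasoned that the nitro group stood too remote from the triple bond to influence it. It thought of the step as a thermal one without a metal, and it reasoned that the loss of entropy from the encounter complex would add to the barrier. The forecaster concluded with a single figure for that barrier. The forecaster reasoned that the substituted nitrogen N1 would meet the substituted carbon C8 at one end of the new ring. N5 would meet the terminal carbon C7 at the other end. It expected N5-C7 to be the shorter of the two forming bonds, and it expected N1-C8 to be the longer. Both bonds should still be stretched at the transition state. The forecaster pictured an alkyne only partly bent and an azide only partly kinked. It judged that the transition state would be central and would lie roughly midway along the path.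

With the energies, a word of convention is needed: here the level is ωB97M-V/def2-TZVP//B3LYP-D3(BJ)/def2-SVP in the gas phase, energies are told in free energy (low modes after Grimme, 1 atm) and a barrier is measured from the complex of the two partners, save where something else is named. A useful view of the climb comes from splitting it into the price of distortion and the return from interaction. The 19.2 kcal/mol of electronic energy to distort partner A, the 8.2 kcal/mol of electronic energy to distort partner B and the electronic interaction energy of -18.9 kcal/mol between them add up to the barrier of 8.5 kcal/mol in electronic energy above the separated molecules at B3LYP-D3(BJ)/def2-SVP in the gas phase. Back in the convention set out above, the calculation arrives at a barrier of 25.0 kcal/mol in free energy (low modes after Grimme, 1 atm) above the complex of the two partners at ωB97M-V/def2-TZVP//B3LYP-D3(BJ)/def2-SVP in the gas phase. The blind forecast of 26.0 kcal/mol for the barrier in free energy (low modes after Grimme, 1 atm) above the complex of the two partners at ωB97M-V/def2-TZVP//B3LYP-D3(BJ)/def2-SVP in the gas phase lies 1.0 kcal/mol over the calculated value and counts as a hit. Across the whole step, the calculation records a reaction energy that comes to -61.0 kcal/mol in free energy (low modes after Grimme, 1 atm) between the minima at the two ends of the path at ωB97M-V/def2-TZVP//B3LYP-D3(BJ)/def2-SVP in the gas phase.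

The saddle point itself now needs a closer look, one forming bond at a time. At the end that bears both substituents, the optimised structure has an N1-C8 distance of 2.28 Å at the transition state. The forecast of 2.30 Å for N1-C8 is 0.02 Å longer than the calculated value and counts as a hit. The terminal end of the new ring has an N5-C7 distance of 2.07 Å. The forecast of 2.15 Å for N5-C7 is 0.08 Å longer than the calculated value and counts as a hit. For scale, the path closes with an N1-C8 distance of 1.37 Å at the product end of the path and an N5-C7 distance of 1.36 Å.

The electrons are a separate question, and the bond orders are of Wiberg's kind, in the IAO basis and the charges are IAO charges, at B3LYP-D3(BJ)/def2-SVP. The two forming bonds carry a bond order of 0.24 for N1-C8 at the transition state and a bond order of 0.35 for N5-C7. Within the two partners, the computed structure has a bond order of 2.09 for N6-N5 and a bond order of 2.51 for C8-C7. Between the partners, partner A has taken up 0.07 e of charge at the transition state, and partner B has given up 0.07 e of charge at the transition state.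

How far have the forming bonds come along the path? N1-C8 has made 19% of its change in bond order at the transition state, and N5-C7 has made 26% of its change in bond order. The two forming bonds have made 23% of their change in bond order on average. Along the path the bonds change in one stage, with a synchronicity of 0.86 at the transition state. The blind forecast that the transition state would be central does not hold: the transition state is early.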